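Student: In `c1cncc([C:2](c2cccnc2)=[O+:8][O-:5])c1.C[OH:4]>>C[O:4][C:2](c1cccnc1)(c1cccnc1)[O:8][OH:5]`, which bonds have to be made and broken: is it C2-O4, O5-H4 and O4-H4?

Tutor: Yes, those are the three, and the drawing shows each of them. As drawn, from left to right, this step is an addition of the O-H bond of a single water or alcohol molecule across a carbonyl oxide, computed in the gas phase.

The left side holds two molecules. The first, `[O-:5][O+:8]=[C:2](c1cccnc1)c1cccnc1`, is the carbonyl oxide: C2 is doubly bonded to O8, O8 bears a positive formal charge, and the end oxygen O5 bears a negative one. The second, `C[OH:4]`, is methanol, with O4 carrying a methyl group and H4. The right side holds one molecule, `COC(OO)(c1cccnc1)c1cccnc1`.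

Of the bonds, C2-O4 forms between the central carbon of the carbonyl oxide and the oxygen of the alcohol, O5-H4 forms at the end oxygen, and O4-H4 breaks. H4 is bonded to O4 on the left and to O5 on the right. C2-O8 drops to a single bond. C2 is the carbon that receives O4, and it carries two pyridine rings, each a six-membered ring with one nitrogen, each joined to C2 at a ring carbon with one carbon between it and the nitrogen. In the product, C2 bears a methoxy group through O4 and a hydroperoxy group through O8, with O5 at the end of that group holding H4. O8 and O5 carry no formal charge there.

A reaction energy here is the product side's energy less the reactant side's, taken between the separate, relaxed molecules of the two sides; the level is B3LYP-D3(BJ)/def2-SVP in the gas phase, for geometries and harmonic frequencies too; throughout this class two molecules become one; free energies are for ideal gases at 298.15 K, each species at 1 atm. In electronic energy the reaction energy is -41.1 kcal/mol, in free energy -27.0 kcal/mol: this step's correction comes to +14.1 kcal/mol. The entropy term alone comes to +12.0 kcal/mol: the product is one molecule where two moved and turned freely, and that motion is now vibration; beside the entropy term stands +2.1 kcal/mol of zero-point energy and thermal enthalpy. Across all classes, over 22,021 computed steps in which two molecules become one (none larger than 28 non-hydrogen atoms), the median of the corrections is +18.1 kcal/mol and four in five fall between +16.1 kcal/mol and +19.7 kcal/mol; where no class is known, add 18.1 kcal/mol to the electronic reaction energy and keep a margin of 2.0 kcal/mol. That count is mostly of cycloadditions, though, and a whole class of any kind can lie outside its margin, often at about 15 kcal/mol. Within the class, over 95 counted steps, the correction has its median at +15.4 kcal/mol; +13.6 kcal/mol to +16.6 kcal/mol holds four of five; the step told here stands inside that range. The finer rule puts the reaction energy in free energy of a further step of the class at its electronic reaction energy plus 15.4 kcal/mol, margin 1.8 kcal/mol (how far that range reaches from its median); both margins are on the correction between the two kinds of energy, neither on the level's own error. For this step the count of molecules alone leads to -23.0 kcal/mol, the calculation to -27.0 kcal/mol: a gap of 4.0 kcal/mol, outside the count's margin of 2.0 kcal/mol. The class's rule on this step: -41.1 kcal/mol plus 15.4 kcal/mol gives -25.7 kcal/mol, 1.3 kcal/mol from the computed -27.0 kcal/mol, inside the class's margin of 1.8 kcal/mol; of the two the class's rule lands nearer.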